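The question is which paths lead from the diene `C/[CH:3]=[CH:5]\[CH:6]=[CH2:2]` and the aldehyde `c1coc([CH:4]=[O:9])n1` to a six-membered ring holding one oxygen atom, and how high the barrier of each path stands.

The same two molecules start every path; what differs is which end of the diene meets which atom of the carbon-oxygen double bond, and whether the partners meet in the exo or the endo form. The diene has two ends: C2, a methylene end, and C3, which carries the methyl group. The aldehyde offers C4, which carries the five-membered ring, and O9.

In the ortho pairing the reaction runs as `C/[CH:3]=[CH:5]\[CH:6]=[CH2:2].c1coc([CH:4]=[O:9])n1>>C[C@H:3]1[CH:5]=[CH:6][CH2:2][O:9][C@H:4]1c1ncco1`. Here C3-C4 forms and C2-O9 forms, and the carbons bearing the methyl group and the five-membered ring end up bonded to each other. In the meta pairing it runs as `C/[CH:3]=[CH:5]\[CH:6]=[CH2:2].c1coc([CH:4]=[O:9])n1>>C[C@H:3]1[CH:5]=[CH:6][CH2:2][C@@H:4](c2ncco2)[O:9]1`. Here C2-C4 forms and C3-O9 forms, and O9 ends up between those two carbons. In both pairings C5-C6 rises to a double bond, C3-C5 and C2-C6 drop to single bonds, and C4-O9 drops to a single bond. Each pairing goes by two names, which gives four paths with four products: exo ortho to `C[C@H]1C=CCO[C@H]1c1ncco1`, exo meta to `C[C@H]1C=CC[C@@H](c2ncco2)O1`, endo ortho to `C[C@@H]1C=CCO[C@H]1c1ncco1` and endo meta to `C[C@H]1C=CC[C@H](c2ncco2)O1`.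

Three questions stand open. How far have the two new bonds come at each transition state? How high is each barrier? Can the calculation name one path?

On every path the reacting atoms form a ring of six atoms at the transition state. The bond orders are of Wiberg's kind, in the IAO basis, at B3LYP-D3(BJ)/def2-SVP. For the energies, the level is ωB97M-V/def2-TZVP//B3LYP-D3(BJ)/def2-SVP in the gas phase, the energies are given in electronic energy and a barrier is counted from the separated molecules, unless something else is named.

Take the exo ortho path. C3-C4 has covered 44% of the way to its product bond order at the transition state of the exo ortho path, and C2-O9 has covered 43% of the way to its product bond order. C3-C4 and C2-O9 are about equally far along at the transition state of the exo ortho path. On average the two forming bonds stand at 43% of their change in bond order at the transition state of the exo ortho path, and the optimised structure has a synchronicity of 0.99 at the transition state of the exo ortho path. This path has a barrier on the exo ortho path of 28.5 kcal/mol in electronic energy above the separated molecules at ωB97M-V/def2-TZVP//B3LYP-D3(BJ)/def2-SVP in the gas phase.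

Then the exo meta path. C2-C4 has covered 42% of the way to its product bond order at the transition state of the exo meta path, and C3-O9 has covered 38% of the way to its product bond order. C2-C4 and C3-O9 are about equally far along at the transition state of the exo meta path. On average the two forming bonds stand at 40% of their change in bond order at the transition state of the exo meta path, and the optimised structure has a synchronicity of 0.96 at the transition state of the exo meta path. This path has a barrier on the exo meta path of 26.6 kcal/mol in electronic energy above the separated molecules at ωB97M-V/def2-TZVP//B3LYP-D3(BJ)/def2-SVP in the gas phase.

Now the endo ortho path. C3-C4 has covered 45% of the way to its product bond order at the transition state of the endo ortho path, and C2-O9 has covered 42% of the way to its product bond order. On average the two forming bonds stand at 44% of their change in bond order, and the optimised structure has a synchronicity of 0.97 at the transition state of the endo ortho path. This path comes to a barrier on the endo ortho path of 26.3 kcal/mol in electronic energy above the separated molecules at ωB97M-V/def2-TZVP//B3LYP-D3(BJ)/def2-SVP in the gas phase.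

The endo meta path remains. C2-C4 has covered 43% of the way to its product bond order at the transition state of the endo meta path, and C3-O9 has covered 37% of the way to its product bond order. On average the two forming bonds stand at 40% of their change in bond order, and the optimised structure has a synchronicity of 0.93 at the transition state of the endo meta path. This path comes to a barrier on the endo meta path of 25.3 kcal/mol in electronic energy above the separated molecules at ωB97M-V/def2-TZVP//B3LYP-D3(BJ)/def2-SVP in the gas phase.

What does the calculation say when the four paths stand side by side? The series spans a range of 3.2 kcal/mol between the lowest and the highest value of the barrier in electronic energy above the separated molecules at ωB97M-V/def2-TZVP//B3LYP-D3(BJ)/def2-SVP in the gas phase in the series. The highest barrier in electronic energy above the separated molecules at ωB97M-V/def2-TZVP//B3LYP-D3(BJ)/def2-SVP in the gas phase in the series is 28.5 kcal/mol, on the exo ortho path. Two further pairs can be set beside each other. The barrier in electronic energy above the separated molecules at ωB97M-V/def2-TZVP//B3LYP-D3(BJ)/def2-SVP in the gas phase on the exo meta path, 26.6 kcal/mol, is higher than that on the endo meta path, 25.3 kcal/mol. The barrier in electronic energy above the separated molecules at ωB97M-V/def2-TZVP//B3LYP-D3(BJ)/def2-SVP in the gas phase on the exo meta path, 26.6 kcal/mol, and that on the endo ortho path, 26.3 kcal/mol, are about the same.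

Can a path be named between the two endo forms? The barrier in electronic energy above the separated molecules at ωB97M-V/def2-TZVP//B3LYP-D3(BJ)/def2-SVP in the gas phase of the endo ortho path and that of the endo meta path lie 1.0 kcal/mol apart, which counts as about the same. The endo meta path and the endo ortho path lie too close to name a winner.

Where does each transition state stand on its way to the product? The transition state of the exo ortho path is central, and the transition state of the exo meta path is early. The transition state of the endo ortho path is central, and the transition state of the endo meta path is central.

Now the reaction energies of the four products. In rising order of the reaction energy in electronic energy between the separate, relaxed molecules of the two sides at ωB97M-V/def2-TZVP//B3LYP-D3(BJ)/def2-SVP in the gas phase: the exo meta path, -30.8 kcal/mol, and the endo meta path, -30.5 kcal/mol, about the same; the endo ortho path, -27.9 kcal/mol; the exo ortho path, -26.5 kcal/mol.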